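Both paths start from the same two molecules, the diazo compound `[CH2:1]=[N+:3]=[N-:2]` and the alkene `[CH2:7]=[C:4](C)N(C)C(C)=O`, and both end in a five-membered ring with two neighbouring nitrogens. Anyone planning to make that ring meets the same practical matter: the two pieces can meet two ways round, and each way gives a different isomer.

First the atoms. In the diazo compound, C1 is the carbon, N3 the central nitrogen and N2 the end nitrogen. In the alkene, C7 is the methylene end, and C4 carries a methyl group and the amide nitrogen. On either path two bonds form, C1-N3 drops to a single bond and C4-C7 drops to a single bond. At each transition state the reacting atoms form a ring of five atoms.

The fork lies in which end meets which. On the substituted carbon at nitrogen path, C1-C7 forms and N2-C4 forms. The carbon carrying the amide ends up bonded to a ring nitrogen, in `CC(=O)N(C)[C@@:4]1(C)[N:2]=[N:3][CH2:1][CH2:7]1`. On the substituted carbon at carbon path, C1-C4 forms and N2-C7 forms. Now the amide carbon has carbon neighbours in the ring, in `CC(=O)N(C)[C@@:4]1(C)[CH2:1][N:3]=[N:2][CH2:7]1`.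

Two questions are open. How far have the new bonds come at each transition state, and how high is each barrier?

A word on the yardstick for the bonds: charges are IAO charges and bond orders are Wiberg bond orders in the IAO basis, at B3LYP-D3(BJ)/def2-SVP. Take the substituted carbon at nitrogen path. C1-C7 stands at 38% of its change in bond order at the transition state of the substituted carbon at nitrogen path, and N2-C4 stands at 26% of its change in bond order. The same question then goes to the other pair of new bonds. C1-C4 stands at 38% of its change in bond order at the transition state of the substituted carbon at carbon path, and N2-C7 stands at 36% of its change in bond order. How do those two bonds stand to each other? C1-C4 and N2-C7 are about equally far along at the transition state of the substituted carbon at carbon path. And where do these structures stand on the road from the starting molecules to the ring? The transition state is early in both paths.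

Now the heights. Unless something else is named, an energy here is an electronic energy at ωB97M-V/def2-TZVP on geometries from B3LYP-D3(BJ)/def2-SVP in the gas phase, and a barrier is counted from the separated molecules. Both paths begin from one pair of molecules, and their barriers can go straight beside each other. Going from the substituted carbon at carbon path to the substituted carbon at nitrogen path lowers the barrier in electronic energy above the separated molecules at ωB97M-V/def2-TZVP//B3LYP-D3(BJ)/def2-SVP in the gas phase by 4.9 kcal/mol, from 22.7 kcal/mol to 17.8 kcal/mol. The substituted carbon at nitrogen path is favoured over the substituted carbon at carbon path, of the paths computed.

What differs between the two transition states? The charges can be read atom by atom. Start with the end nitrogen: the charge on N2 at the transition state of the substituted carbon at carbon path, -0.08 e, is more positive than that at the transition state of the substituted carbon at nitrogen path, -0.12 e. C4 bears the amide nitrogen on both paths, and the calculation has a charge of 0.09 e on C4 at the transition state of the substituted carbon at carbon path and a charge of 0.06 e on C4 at the transition state of the substituted carbon at nitrogen path. The carbon of the diazo compound comes to a charge of -0.29 e on C1 at the transition state of the substituted carbon at carbon path and a charge of -0.27 e on C1 at the transition state of the substituted carbon at nitrogen path. The methylene end of the alkene shows a charge of -0.32 e on C7 at the transition state of the substituted carbon at carbon path and a charge of -0.30 e on C7 at the transition state of the substituted carbon at nitrogen path.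

And the two rings themselves, once made? The reaction energy in electronic energy between the separate, relaxed molecules of the two sides at ωB97M-V/def2-TZVP//B3LYP-D3(BJ)/def2-SVP in the gas phase on the substituted carbon at nitrogen path, -38.2 kcal/mol, is lower than that on the substituted carbon at carbon path, -35.1 kcal/mol. One pair of barriers remains, from the method used for the geometries: the barrier in electronic energy above the separated molecules at B3LYP-D3(BJ)/def2-SVP in the gas phase on the substituted carbon at nitrogen path, 14.0 kcal/mol, is lower than that on the substituted carbon at carbon path, 19.3 kcal/mol.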